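For the step drawn here, which of the bonds that change has come further at the transition state, and how high is the barrier?

The step is `CC[C:2](=[O:3])[C@@:6]([O-:1])([CH2:5]C)[O:4]C>>CC[C:2]([O-:3])([C:6](=[O:1])[O:4]C)[CH2:5]C`. As drawn, from left to right, this step is a 1,2-shift of a carbon group in the alkoxide adduct of an aliphatic 1,2-diketone, the migration step of the benzilic ester rearrangement.

Start with the reactant. C6 carries four groups: the alkoxide oxygen O1, the methoxy oxygen O4, an ethyl group attached through its methylene carbon C5, and the carbonyl carbon C2. Besides C6, C2 holds the carbonyl oxygen O3 and a second ethyl group. In the product, C2 bears both ethyl groups, O3 and C6, while C6 has become the carbon of the ester group.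

Two bonds in the skeleton must therefore change: C5-C2 forms and C6-C5 breaks. As drawn, C2-O3 drops to a single bond and O1-C6 rises to a double bond. The formal negative charge stands on O1 at the start and on O3 at the end.

The open questions concern the saddle point. How long are the two bonds to C5 there? The transition state, with a single imaginary frequency of 336i cm-1, has C5-C2 at 2.25 Å and C6-C5 at 2.10 Å at the transition state. For comparison, the intact bonds show C6-C5 measuring 1.55 Å at the reactant end of the path and C5-C2 measuring 1.57 Å at the product end of the path.

How far has each bond come? For this measure, by bond order is meant the Wiberg bond order in the IAO basis, by charge the IAO charge, at B3LYP-D3(BJ)/ma-def2-SVP (with p functions on hydrogen). The optimised saddle point has a C6-C5 bond order of 0.40 at the transition state and a C5-C2 bond order of 0.27. C6-C5 stands at 59% of its change in bond order, and C5-C2 stands at 28% of its change in bond order. C6-C5 is further along than C5-C2 at the transition state. Which bond carries the motion across the saddle point? Of the stretching of the two forming and breaking bonds in the imaginary mode, C6-C5 makes up 75%.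

Where does the transition state lie between the two ends? The two forming and breaking bonds have made 43% of their change in bond order on average at the transition state, and this is a central transition state. Along the path the bonds change in one stage.

What of the two carbon-oxygen bonds that change as drawn? The same structure has an O1-C6 bond order of 1.43 at the transition state and a C2-O3 bond order of 1.52.

What happens to the charge on the carbon in transit and on the carbon receiving it? C5 holds -0.26 e on C5 at the reactant end of the path and -0.35 e on C5 at the transition state. C2 holds 0.38 e on C2 at the reactant end of the path and 0.31 e on C2 at the transition state.

That leaves the energy. Unless something else is named, an energy here is an electronic energy with zero-point energy at ωB97M-V/def2-TZVP on geometries from B3LYP-D3(BJ)/ma-def2-SVP (with p functions on hydrogen) in a conductor-like polarizable continuum model of water and a barrier is counted from the minimum at the reactant end of the path; the geometries were optimised in that medium too. For the passage over the saddle point, the calculation gives a barrier of 21.5 kcal/mol above the minimum at the reactant end of the path, in electronic energy with zero-point energy at ωB97M-V/def2-TZVP//B3LYP-D3(BJ)/ma-def2-SVP (with p functions on hydrogen) in a conductor-like polarizable continuum model of water.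

Where does the step end? The computed path closes with a -6.0 kcal/mol reaction energy between the minima at the two ends of the path, in electronic energy with zero-point energy at ωB97M-V/def2-TZVP//B3LYP-D3(BJ)/ma-def2-SVP (with p functions on hydrogen) in a conductor-like polarizable continuum model of water.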